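In `COc1cccc[n:2]1` the ring nitrogen N2 has as its neighbour the ring carbon that bears a methoxy group. The other molecule, `C1CC[CH:8]([Cl:1])C1`, has a ring of five carbons. One of these carbons, C8, carries the chlorine atom Cl1 and is flanked by two ring carbons. The reaction as drawn is `COc1cccc[n:2]1.C1CC[CH:8]([Cl:1])C1>>COc1cccc[n+:2]1[CH:8]1CCCC1.[Cl-:1]`. The new bond N2-C8 forms and C8-Cl1 breaks, so two neutral molecules give a ring cation with a formal positive charge on N2 and a chloride ion. The step drawn here, read from left to right, is a Menshutkin-type alkylation of an azine at nitrogen by an alkyl halide.

How hard should this step be? The forecaster pictured N2 attacking C8 from the side opposite Cl1. The forecaster reasoned that the methoxy group would make N2 somewhat more nucleophilic (probably a mistake, since next to the nitrogen its inductive pull makes the lone pair less available), but that it would also stand in the way of attack on a secondary carbon. It reasoned that the two ring neighbours of C8 would hinder that attack. It thought that the ring would resist flattening at the transition state, which is probably mistaken, since flattening at C8 relieves some of the ring's eclipsing strain. The forecaster concluded that the barrier would be clearly higher than for a primary alkyl halide with an unhindered amine.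

And what course should the path take? The forecaster expected both bond changes to pass through a single transition state, in a path of one stage. The forecaster reasoned that charge separation would cost energy. It concluded that the transition state would be late. It expected the leaving group to depart ahead of full engagement of the nucleophile, with C8-Cl1 changing earlier than N2-C8.

For the path itself, energies are given in electronic energy at B3LYP-D3(BJ)/ma-def2-SVP (with p functions on hydrogen) in a conductor-like polarizable continuum model of acetonitrile, unless something else is named, and a barrier is counted from the complex of the two partners; the geometries were optimised in that medium too. The bond orders are of Wiberg's kind, in the IAO basis and the charges are IAO charges. In the calculation the bonds to watch are N2-C8 and C8-Cl1: at 3% of the stretch of the path in which the bonds change the electronic energy at B3LYP-D3(BJ)/ma-def2-SVP (with p functions on hydrogen) in a conductor-like polarizable continuum model of acetonitrile is 8.4 kcal/mol above the complex of the two partners, with N2-C8 at 2.84 Å (bond order 0.02), C8-Cl1 at 2.04 Å (0.80).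

Where does the transition state lie? The transition state lies at 43% of the stretch of the path in which the bonds change. As for its character, the blind forecast that the transition state would be late does not hold: judged by how far the bond changes have come at the transition state, 43% on average (under 40% early, over 60% late), the transition state is central; the per cent of the stretch says where it lies on the way, which is another measure.

How high does the path reach? The climb comes out as a barrier of 25.1 kcal/mol in electronic energy above the complex of the two partners at ωB97M-V/def2-TZVP//B3LYP-D3(BJ)/ma-def2-SVP (with p functions on hydrogen) in a conductor-like polarizable continuum model of acetonitrile. Next to it stands a barrier of 17.9 kcal/mol in electronic energy above the complex of the two partners at B3LYP-D3(BJ)/ma-def2-SVP (with p functions on hydrogen) in a conductor-like polarizable continuum model of acetonitrile. The blind forecast of 28.0 kcal/mol for the barrier in electronic energy above the complex of the two partners at B3LYP-D3(BJ)/ma-def2-SVP (with p functions on hydrogen) in a conductor-like polarizable continuum model of acetonitrile lies 10.1 kcal/mol over the calculated value.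

How many stages does the path have? The blind forecast that the path would run in one stage holds: the path runs in one stage.

Do N2-C8 and C8-Cl1 change together or one after the other? The forecast that C8-Cl1 would change before N2-C8 along the path holds: along the path N2-C8 lags behind C8-Cl1. C8-Cl1 is half changed at 33% of the stretch of the path in which the bonds change, and N2-C8 is half changed at 66% of that stretch.

Where do N2-C8 and C8-Cl1 stand on the far side of the transition state? At 50% of the stretch of the path in which the bonds change the electronic energy at B3LYP-D3(BJ)/ma-def2-SVP (with p functions on hydrogen) in a conductor-like polarizable continuum model of acetonitrile is 17.5 kcal/mol above the complex of the two partners, with N2-C8 at 2.34 Å (bond order 0.27), C8-Cl1 at 2.66 Å (0.24).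

The point at 50% of that stretch is not the path's end: its energy stands 33.8 kcal/mol above the minimum at the product end of the path. The calculation gives a reaction energy of -16.3 kcal/mol in electronic energy between the minima at the two ends of the path at B3LYP-D3(BJ)/ma-def2-SVP (with p functions on hydrogen) in a conductor-like polarizable continuum model of acetonitrile. On the same geometries the more reliable ωB97M-V/def2-TZVP gives this step a reaction energy of -9.0 kcal/mol.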